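Take the structures as drawn: `Cc1ccc([C:6](=O)[O:3]/[C:9](C)=[N:8]/C)cc1>>Cc1ccc([C:6](=O)[N:8](C)[C:9](C)=[O:3])cc1`. On the left, C6 carries a doubly bonded oxygen and a benzene ring with a methyl group para to it, and it is singly bonded to O3. O3 links it to C9, which bears a methyl group and a double bond to N8. N8 carries a methyl group of its own.

What has to change? On the right, N8 is bonded to C6 and to C9 and keeps its methyl group, and C9 carries O3 as a doubly bonded oxygen. So N8-C6 forms and O3-C6 breaks, while C9-O3 rises to a double bond and C9-N8 drops to a single bond. As drawn, from left to right, this step is a Mumm rearrangement.

Where does the geometry come from? The saddle point and the minima on both sides were optimised at B3LYP-D3(BJ)/def2-SVP, in the gas phase, and every other level here is a single point on those geometries. Two questions stay open: how high is the barrier at the geometry's own level, and how far does the number differ at the others?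

Unless something else is named, an energy here is an electronic energy at B3LYP-D3(BJ)/def2-SVP in the gas phase, and a barrier is counted from the minimum at the reactant end of the path. For the move of C6 from O3 to N8, the calculation finds a barrier in electronic energy above the minimum at the reactant end of the path at B3LYP-D3(BJ)/def2-SVP in the gas phase that comes to 18.5 kcal/mol. The two ends of the path are separated by a -16.3 kcal/mol reaction energy in electronic energy between the minima at the two ends of the path at B3LYP-D3(BJ)/def2-SVP in the gas phase.

What does B3LYP/6-31G(d) make of the same structures? Its single points yield a barrier in electronic energy above the minimum at the reactant end of the path at B3LYP/6-31G(d)//B3LYP-D3(BJ)/def2-SVP in the gas phase that comes to 18.5 kcal/mol. For the two ends, they come to a -13.6 kcal/mol reaction energy in electronic energy between the minima at the two ends of the path at B3LYP/6-31G(d)//B3LYP-D3(BJ)/def2-SVP in the gas phase. Set against B3LYP-D3(BJ)/def2-SVP, B3LYP/6-31G(d)//B3LYP-D3(BJ)/def2-SVP moves the barrier, counted from the minimum at the reactant end of the path, by 0.1 kcal/mol, which counts as about the same, both in electronic energy in the gas phase.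

The remaining level is B3LYP-D3(BJ)/def2-TZVP. How high is the barrier there? The single points on the saddle point and the reactant minimum return a barrier in electronic energy above the minimum at the reactant end of the path at B3LYP-D3(BJ)/def2-TZVP//B3LYP-D3(BJ)/def2-SVP in the gas phase that comes to 18.2 kcal/mol. Across the whole step, this level has a -15.0 kcal/mol reaction energy in electronic energy between the minima at the two ends of the path at B3LYP-D3(BJ)/def2-TZVP//B3LYP-D3(BJ)/def2-SVP in the gas phase. Set against B3LYP-D3(BJ)/def2-SVP, B3LYP-D3(BJ)/def2-TZVP//B3LYP-D3(BJ)/def2-SVP moves the barrier, counted from the minimum at the reactant end of the path, by 0.3 kcal/mol, which counts as about the same, both in electronic energy in the gas phase.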